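Notes on one step, read from the drawing: `C[C:7]([CH:5]=[CH2:3])=[CH2:6].CC[C:8]#[C:9]C(=O)OC>>CC[C:8]1=[C:9](C(=O)OC)[CH2:6][C:7](C)=[CH:5][CH2:3]1`. Left side: in the diene `[CH2:3]=[CH:5][C:7](=[CH2:6])C`, C3 and C6 are the two methylene ends, C5 carries one hydrogen, and the methyl group sits on C7, right next to C6. In `CC[C:8]#[C:9]C(=O)OC`, the ethyl group sits on C8 and the ester group on C9, so each alkyne carbon has its own substituent. The drawing pairs C3 with C8 and C6 with C9, which puts the ethyl carbon on the unsubstituted end of the diene. Two bonds form, C3-C8 and C6-C9, so a six-membered ring closes. C3-C5 and C7-C6 drop to single bonds, C5-C7 rises to a double bond, and C8-C9 goes from a triple to a double bond.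

The step drawn here, read from left to right, is a Diels-Alder reaction with an alkyne as the dienophile. Turning an acyl group about its bond to the alkyne carbon can give more than one saddle point, and only one of them is given here, so its barrier is not shown to be the lowest; in a check of twelve reactions of ester and ketone alkynes (b3lyp-d3bj with def2-svp, three starts each, one group turned) two or three were found, the next about as high as the lowest on ten.

Before any numbers, the blind reasoning from the structures. The forecaster reasoned that one ester group would leave the alkyne moderately activated. It reasoned that the ethyl group on C8 would add mild electron donation. The forecaster thought the methyl group on the diene would help the frontier orbitals match. The forecaster expected this alkyne to be a bit less reactive than the corresponding alkene. The diene should also pay a little energy to reach the s-cis conformation. The barrier guess would rest on those points. The forecaster reasoned that trading a triple bond and a conjugated diene for two new carbon-carbon single bonds and two isolated double bonds would be strongly exothermic. It expected a bigger release than in the alkene case because the alkyne pi bond should be weaker.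

Now the energies, and one convention for all of them: unless the sentence names something else, read every energy as electronic energy at ωB97M-V/def2-TZVP on geometries from B3LYP-D3(BJ)/def2-SVP in the gas phase and every barrier as measured from the separated molecules.

The climb to the saddle point comes out as a barrier of 21.2 kcal/mol in electronic energy above the separated molecules at ωB97M-V/def2-TZVP//B3LYP-D3(BJ)/def2-SVP in the gas phase. The blind forecast of 22.0 kcal/mol for the barrier in electronic energy above the separated molecules at ωB97M-V/def2-TZVP//B3LYP-D3(BJ)/def2-SVP in the gas phase turned out 0.8 kcal/mol too high, which counts as a hit.

One saddle point, several honest numbers, so I go up the ladder rung by rung. The next rung is a barrier of 22.0 kcal/mol in electronic energy with zero-point energy above the separated molecules at ωB97M-V/def2-TZVP//B3LYP-D3(BJ)/def2-SVP in the gas phase. For the shift on this rung, at B3LYP-D3(BJ)/def2-SVP in the gas phase, electronic energy with zero-point energy in place of electronic energy moves the barrier, counted from the separated molecules, by 0.8 kcal/mol: the two values count as about the same.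

The enthalpy of activation is the heat content of the saddle point minus that of the separated molecules: electronic energy plus zero-point and thermal energy plus the pressure-volume term. The calculation places this rung at a barrier of 21.7 kcal/mol in enthalpy above the separated molecules at ωB97M-V/def2-TZVP//B3LYP-D3(BJ)/def2-SVP in the gas phase. Its shift deserves a note too: at B3LYP-D3(BJ)/def2-SVP in the gas phase, enthalpy in place of electronic energy moves the barrier, counted from the separated molecules, by 0.5 kcal/mol: the two values count as about the same.

Then the big step on the ladder, where the calculation has a barrier of 35.1 kcal/mol in free energy (harmonic, 1 atm) above the separated molecules at ωB97M-V/def2-TZVP//B3LYP-D3(BJ)/def2-SVP in the gas phase. Seen as a shift, at B3LYP-D3(BJ)/def2-SVP in the gas phase, free energy (harmonic, 1 atm) in place of electronic energy raises the barrier, counted from the separated molecules, by 13.9 kcal/mol.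

The treatment of the low modes is the next thing to turn, and it leads to a barrier of 35.7 kcal/mol in free energy (low modes after Grimme, 1 atm) above the separated molecules at ωB97M-V/def2-TZVP//B3LYP-D3(BJ)/def2-SVP in the gas phase.

The standard state is the last thing to turn. With the harmonic treatment it leads to a barrier of 33.2 kcal/mol in free energy (harmonic, 1 M) above the separated molecules at ωB97M-V/def2-TZVP//B3LYP-D3(BJ)/def2-SVP in the gas phase. With the low modes treated as above, the last rung is a barrier of 33.8 kcal/mol in free energy (low modes after Grimme, 1 M) above the separated molecules at ωB97M-V/def2-TZVP//B3LYP-D3(BJ)/def2-SVP in the gas phase.

Last, where the step leads. The path ends with a reaction energy of -62.5 kcal/mol in electronic energy between the minima at the two ends of the path at ωB97M-V/def2-TZVP//B3LYP-D3(BJ)/def2-SVP in the gas phase. The calculation also has a reaction energy of -64.2 kcal/mol in electronic energy between the minima at the two ends of the path at B3LYP-D3(BJ)/def2-SVP in the gas phase. The two sides show a reaction energy of -65.6 kcal/mol in electronic energy between the separate, relaxed molecules of the two sides at ωB97M-V/def2-TZVP//B3LYP-D3(BJ)/def2-SVP in the gas phase. The blind forecast of -40.0 kcal/mol for the reaction energy in electronic energy between the separate, relaxed molecules of the two sides at ωB97M-V/def2-TZVP//B3LYP-D3(BJ)/def2-SVP in the gas phase turned out 25.6 kcal/mol too high.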